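How does `O=[S:1]1(=O)[CH2:6][CH:7]=[C:5](F)[CH2:3]1` give up its sulfur dioxide, and what do the atoms do along the way?

That is a good thing to ask, and it helps to go slowly, one structure at a time. Let us begin at the reactant end of the path, with the ring as drawn. The ring has five atoms. Going round it, you meet S1, C6, C7, C5 and C3. The sulfur S1 carries two oxygens, and it is bonded to the two methylene carbons, C6 and C3. Between those two carbons lie C7, which bears one hydrogen, and C5, which bears the fluorine. The one carbon-carbon double bond of the ring joins C7 and C5. With its labels, the reactant reads `O=[S:1]1(=O)[CH2:6][CH:7]=[C:5](F)[CH2:3]1`.

Now read the other end of the arrow. The products are sulfur dioxide, `O=[S:1]=O`, and the open chain `[CH2:6]=[CH:7][C:5](=[CH2:3])F`, a diene with the fluorine still on C5. Put the two ends side by side and you can list the changes for yourself. Two bonds break, C6-S1 and C3-S1, and the sulfur leaves with both of its oxygens. C6-C7 rises to a double bond. C5-C3 rises to a double bond. C7-C5 drops to a single bond.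

All of that can be read from the drawings. What the drawings leave open is how the path runs. Where along the path does the transition state lie? How high is it? And do C6-S1 and C3-S1 break together, or one after the other? Carry those three questions with you as we walk along the path.

To follow the path, we need a common footing for the numbers. What follows is electronic energy at B3LYP-D3(BJ)/def2-SVP in the gas phase wherever nothing else is named, with each barrier counted from the minimum at the reactant end of the path. Bond orders are Wiberg bond orders in the IAO basis. Now look at the two bonds that join S1 to its carbons, and read their lengths and bond orders. 1% into the stretch of the path in which the bonds change, the electronic energy at B3LYP-D3(BJ)/def2-SVP in the gas phase stands at 4.2 kcal/mol above the minimum at the reactant end of the path; C6-S1 is 1.89 Å long (bond order 0.70), C3-S1 is 1.87 Å long (0.70).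

Next, find the saddle point of the path, the transition state. The transition state comes at 47% of the stretch of the path in which the bonds change, and judged by how far the bond changes have come, the transition state is central. The climb to that saddle point comes out as an 18.7 kcal/mol barrier in electronic energy above the minimum at the reactant end of the path at B3LYP-D3(BJ)/def2-SVP in the gas phase. Beside it stands a 32.9 kcal/mol barrier in electronic energy above the minimum at the reactant end of the path at ωB97M-V/def2-TZVP//B3LYP-D3(BJ)/def2-SVP in the gas phase.

Go on along the path and turn back to the sulfur, with its two bonds to carbon. 50% into the stretch of the path in which the bonds change, the electronic energy at B3LYP-D3(BJ)/def2-SVP in the gas phase stands at 18.6 kcal/mol above the minimum at the reactant end of the path; C6-S1 is 2.41 Å long (bond order 0.29), C3-S1 is 2.25 Å long (0.37).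

That leaves the question of order. Do the two bonds go as a pair, or does one go and then the other? Take each bond in turn and look at it over the whole stretch. C6-S1 reaches half of its change at 42% of the stretch of the path in which the bonds change, and C3-S1 reaches half of its change at 49% of that stretch. Along the path the bonds change in one stage.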